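A forecaster working blind had the drawn structures, the list of bonds that change and the question to answer; it had no number from the calculation. The reaction as drawn is `[CH2:7](CCC[N:6]([C@](C(O)=O)(CO)C)Cc1cc(Cl)c(/C=C/c2c(C)c(ccc2)-c2ccc3OCCOc3c2)c(c1)C(F)(F)F)[Br:4]>>c1(/C=C/c2c(C)c(ccc2)-c2ccc3c(OCCO3)c2)c(cc(C[N+:6]2([CH2:7]CCC2)[C@@](CO)(C(=O)O)C)cc1C(F)(F)F)Cl.[Br-:4]`. What happens here is a displacement of bromide by an amine of the same chain, which closes a ring. In the reactant, N6 carries three carbon groups: a benzylic methylene, a chain of four carbons with Br4 on its terminal carbon C7, and a carbon bearing methyl, hydroxymethyl and carboxylic acid groups. N6-C7 forms and C7-Br4 breaks. The drawn product has a five-membered ring with a positively charged nitrogen, beside a bromide anion.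

The forecaster reasoned that two neutral groups would become a cation and an anion, and it argued that nothing in the gas phase would stabilise that separation. It thought the short tether should prevent a collinear approach, so that bending the angle at C7 would cost energy. The forecaster judged that the substituents on nitrogen would raise the energy of forming a fourth bond, and it expected the aryl ring and the acid group to reduce the nucleophilicity of the nitrogen slightly. The forecaster reasoned that the hydroxyl or acid groups could stabilise the departing bromide, and it thought the polarisable aryl system should help the developing ammonium centre. The forecaster concluded with one figure for the barrier. It expected a stretched C7-Br4 bond at the transition state and a fairly advanced N6-C7 bond, since it reasoned that a charge-separating step in the gas phase should need substantial nitrogen bonding before the bromide could leave.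

Energies and coordinates were obtained with OrbMol v2, a neural network potential. Barriers start from the starting minimum, as gas-phase electronic energy. For this ring closure the calculation gives a barrier of 34.0 kcal/mol. The blind guess of 25.0 kcal/mol for the barrier proved 9.0 kcal/mol too low. The overall step comes out with a reaction energy of 4.7 kcal/mol, from one end of the path to the other, with the products together as an ion pair. One starting conformer underlies the barrier.

The geometries come next. For the bond to bromine, the optimised structures have C7-Br4 measuring 1.96 Å in the path's first minimum and C7-Br4 at 2.59 Å at the saddle. The guess of 2.55 Å for C7-Br4 was 0.04 Å too short. GFN2-xTB provided the Wiberg bond orders. The two changing bonds appear with an N6-C7 bond order of 0.37 in the transition structure and a C7-Br4 bond order of 0.49. For the bond to nitrogen, the computed structures have N6-C7 at 1.54 Å at the path's end and N6-C7 at 2.00 Å in the transition state. The guess of 2.12 Å for N6-C7 proved 0.12 Å too long. The potential approximates ωB97M-V in def2-TZVPD. The reaction energy is uphill only because nothing solvates the ions in the gas phase: in a polar solvent such a ring closure runs downhill, to the ammonium salt.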